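`C[N-:4][N+:2]#[C:9]C(F)(F)F.CO[C:6](C)=[CH2:1]>>CO[C@@:6]1(C)[C:9](C(F)(F)F)=[N:2][N:4](C)[CH2:1]1`

`C[N-:4][N+:2]#[C:9]C(F)(F)F.C[C:6](C)=[CH2:1]>>C[N:4]1[N:2]=[C:9](C(F)(F)F)[C:6](C)(C)[CH2:1]1`

The two reactions shown share their class: either one, taken from left to right as drawn, is a 1,3-dipolar cycloaddition of a nitrile imine to an alkene.

Both reactions start from the same nitrile imine, `C[N-:4][N+:2]#[C:9]C(F)(F)F`: N4 carries a methyl group, N2 stands in the middle, and C9 carries the trifluoromethyl group. Both also start from an alkene with a methylene end, C1, double-bonded to C6. The methoxy member uses `[CH2:1]=[C:6](C)OC`, and the methyl member uses `[CH2:1]=[C:6](C)C`. On the right-hand side of each reaction stands one molecule, built on a ring of five atoms: C6, C9, N2, N4 and C1. That is `CO[C@:6]1(C)[CH2:1][N:4](C)[N:2]=[C:9]1C(F)(F)F` for the methoxy member and `C[N:4]1[CH2:1][C:6](C)(C)[C:9](C(F)(F)F)=[N:2]1` for the methyl member. The right-hand side has two bonds that the left-hand side lacks: C9-C6 forms, and N4-C1 forms. No bond is gone outright. C6-C1 drops to a single bond, C9-N2 is triple on the left and double on the right, and the formal charges on N4 and N2 are gone. The one group that is changed is on C6: the methoxy member has a methoxy group there, and the methyl member has a methyl group. On both sides of each reaction, that group is bonded directly to C6, an atom whose bonds change.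

The four numbers rest on the structures optimised in the gas phase; neither the kind of energy nor the level changes: each number is an electronic reaction energy at B3LYP-D3(BJ)/def2-SVP; both reaction energies are defined alike: the difference between the separate, relaxed molecules of the two sides, with the left-hand side subtracted; lower means further towards the negative; at 1.0 kcal/mol or less apart, two reaction energies are too close to call.

The reaction energies in the gas phase are -64.4 kcal/mol (the methoxy member) and -69.1 kcal/mol (the methyl member); the two differ by 4.7 kcal/mol, with the methyl member the lower.

For the reaction energy in a conductor-like polarizable continuum model of toluene the calculation returns -64.2 kcal/mol for the methoxy member and -68.8 kcal/mol for the methyl member: a difference of 4.6 kcal/mol, and the methyl member lies lower.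

On paper, the methyl member's reaction forwards and the methoxy member's backwards add up to an exchange, whose energy is the methyl member's reaction energy less the methoxy member's.

The methoxy member's reaction energy shifts by +0.2 kcal/mol between the gas phase and the conductor-like model of toluene; the methyl member's shifts by +0.3 kcal/mol; that takes the difference from -4.7 kcal/mol to -4.6 kcal/mol: a change of 0.1 kcal/mol.

From 178 reactions of this class 149 pairs were formed and counted: the median shift of a reaction energy is 0.7 kcal/mol in size, the median change of a difference 0.4 kcal/mol; eight in ten differences change by 0.6 kcal/mol or less; 101 pairs can be ranked in the gas phase, and in the conductor-like model of toluene the ranking is unchanged in 92, reversed in none and lost, as too close, in 9; this pair was itself counted.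

Looking ahead to the next pair of this class, the difference in the gas phase serves as the estimate in the conductor-like model of toluene, to within 0.6 kcal/mol eight times out of ten; the ranking is kept in 92 of 101 ranked pairs; the 0.4 kcal/mol of a difference compares with 0.7 kcal/mol for a reaction energy on its own: larger, though not double; whether the continuum model is right in itself, these counts do not say.

This pair: a change of 0.1 kcal/mol in the difference, within the 0.6 kcal/mol that covers eight pairs in ten; the methyl member stays the lower member, in the gas phase and in the conductor-like model of toluene.

How often such an estimate holds was counted on some computed cases of the class; for further cases it may hold less often.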